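Two small molecules stand at the start of this case. One partner, `CC(C)[C:8](C)=[C:9]=O`, is a ketene in which the carbon C9 carries the oxygen and is doubly bonded to C8, while C8 bears a methyl group and an isopropyl group. The other partner, `CC(C)[CH:3]=[O:1]`, is an aldehyde with O1 as its oxygen, and its carbonyl carbon C3 bears an isopropyl group and a hydrogen. The reaction as drawn joins them: `CC(C)[C:8](C)=[C:9]=O.CC(C)[CH:3]=[O:1]>>CC(C)[C@@:8]1(C)[C:9](=O)[O:1][C@@H:3]1C(C)C`. Two bonds form, C8-C3 and C9-O1. C8-C9 drops to a single bond, and C3-O1 drops to a single bond. The product is a lactone with a four-membered ring. In that ring C8 keeps its methyl and isopropyl groups, and C3 keeps its isopropyl group and its hydrogen. Both carbons are now stereocentres, so two diastereomers can be drawn from the same starting structures.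

The fork therefore involves no choice of bonds. The two paths go by the names of their products, the trans lactone `CC(C)[C@H:3]1[O:1][C:9](=O)[C@:8]1(C)C(C)C` and the cis lactone `CC(C)[C@H:3]1[O:1][C:9](=O)[C@@:8]1(C)C(C)C`. The two drawings differ in the arrangement at C8.

The forecaster pictured the isopropyl group on C3 on the same side of the ring as the isopropyl group on C8 in the cis lactone path. On the trans lactone path that group should lie over the methyl group on C8. The forecaster reasoned that two branched groups sliding past each other across the forming bond would cost more than an isopropyl group set against a methyl group. The forecaster expected that the trans lactone path would have the lower barrier. The forecaster judged that the gap would be kept down by two things: alkyl groups of not very different size and a C8-C3 distance still long at the transition state.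

The level is ωB97M-V/def2-TZVP//B3LYP-D3(BJ)/def2-SVP in the gas phase and the energies are given in electronic energy, unless something else is named; a barrier is counted from the separated molecules. The blind forecast that the trans lactone path would have the lower barrier holds: the barrier in electronic energy above the separated molecules at ωB97M-V/def2-TZVP//B3LYP-D3(BJ)/def2-SVP in the gas phase on the cis lactone path, 27.2 kcal/mol, is higher than that on the trans lactone path, 24.7 kcal/mol. On the size of the gap, the blind forecast of 1.5 kcal/mol for the gap by which the trans lactone path would lie below the other, both barriers taken in electronic energy above the separated molecules at ωB97M-V/def2-TZVP//B3LYP-D3(BJ)/def2-SVP in the gas phase, came out 1.0 kcal/mol too small, which counts as a hit.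

Set side by side in the calculation, the barrier in electronic energy above the separated molecules at ωB97M-V/def2-TZVP//B3LYP-D3(BJ)/def2-SVP in the gas phase of the trans lactone path lies 2.5 kcal/mol below that of the cis lactone path. The trans lactone path is favoured over the cis lactone path, of the paths computed. A second pair of barriers comes from the geometry calculation itself: the barrier in electronic energy above the separated molecules at B3LYP-D3(BJ)/def2-SVP in the gas phase on the trans lactone path, 21.4 kcal/mol, is lower than that on the cis lactone path, 22.9 kcal/mol. Past the transition states stand the two lactones themselves, and the reaction energy in electronic energy between the separate, relaxed molecules of the two sides at ωB97M-V/def2-TZVP//B3LYP-D3(BJ)/def2-SVP in the gas phase on the cis lactone path, -33.1 kcal/mol, is higher than that on the trans lactone path, -36.5 kcal/mol.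

The remaining questions concern the two transition states, and they are questions about the bonds that form on both paths. By bond order is meant the Wiberg bond order in the IAO basis, at B3LYP-D3(BJ)/def2-SVP. On the position along each path, the transition state is early in both paths. The two paths are about the same in the mean share of their change in bond order that the two forming bonds have made and the share of its change in bond order that C8-C3 has made, all at the transition state. The contrast lies elsewhere, in two quantities. One is the synchronicity of the two forming bonds: the synchronicity at the transition state of the cis lactone path, 0.74, is smaller than that at the transition state of the trans lactone path, 0.93. The other belongs to the bond between C9 and O1 alone: the share of its change in bond order that C9-O1 has made at the transition state of the trans lactone path, 37%, is smaller than that at the transition state of the cis lactone path, 47%. How does the barrier go with the share of its change in bond order that C9-O1 has made?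

In this pair the lower barrier in electronic energy above the separated molecules at ωB97M-V/def2-TZVP//B3LYP-D3(BJ)/def2-SVP in the gas phase goes with the smaller share of its change in bond order that C9-O1 has made at the transition state.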